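`CC1O[CH:5]1/[C:9](C)=[N:3]\N`

Making C5-N3 and breaking C5-C9 in `CC1O[CH:5]1/[C:9](C)=[N:3]\N>>CC1O[CH:5]1/[N+:3](N)=[C-:9]\C`: what barrier does this step carry in each of two calculations, and where does it stand among its like? A carbon-nitrogen bond forms and a carbon-carbon bond breaks: this step and the other members of its class, steps that start from one molecule, taken from two public data sets and computed anew, share this pattern of bonds. The class takes in which changing bonds share an atom and leaves out all else in a structure; in size the members go up to 10 non-hydrogen atoms.

The reactant `C/[C:9](=[N:3]/N)[CH:5]1OC1C` is a ketone hydrazone with an epoxide ring. This three-membered ring holds one oxygen and two carbons. One ring carbon carries a methyl group, and the other, C5, carries one hydrogen and the single bond to C9. C9 is the hydrazone carbon: it has three neighbours, namely C5, a methyl group and N3, the last through a double bond. N3 has two neighbours, C9 and an amino group, and neither N3 nor C9 bears a formal charge in the reactant. The atoms C5, C9 and N3 form a chain, and both changing bonds meet at C5, the carbon that joins the ring to that chain. What is new in the product `C/[C-:9]=[N+:3](/N)[CH:5]1OC1C` is the new bond C5-N3, which places the ring carbon directly on nitrogen. N3 now has three neighbours, C5, the amino group and C9, and bears a formal positive charge. C9 has two neighbours, N3 and its methyl group, and bears a formal negative charge.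

Gas phase, electronic energies, barriers from the minimum at the reactant end of the path; the geometries come from B3LYP-D3(BJ)/def2-SVP. The barrier of this step: 99.3 kcal/mol at B3LYP-D3(BJ)/def2-SVP; 94.1 kcal/mol at ωB97M-V/def2-TZVP; the move, -5.2 kcal/mol. For that change the class's median is -1.9 kcal/mol over 297 steps computed alike; eight of ten lie between -5.2 kcal/mol and +5.7 kcal/mol; this step lies at the lower edge of that span. The class's median move, -1.9 kcal/mol, is smaller than the allowance, so it is the allowance that counts; for a next step computed alike expect the barrier at ωB97M-V/def2-TZVP within 7.6 kcal/mol of its barrier at B3LYP-D3(BJ)/def2-SVP plus the class's median: the sum lay that near in eight of ten or more of the steps counted. With nothing added this step's barriers at B3LYP-D3(BJ)/def2-SVP and at ωB97M-V/def2-TZVP lie 5.2 kcal/mol apart; the sum with the median, 97.4 kcal/mol, is 3.3 kcal/mol off, within the allowance. This step is itself among the 297 steps counted.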